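`C[N:7](C[CH:5]1C[O:3]1)[CH:8]=O`

With C5-N7 and C8-O3 to form and C5-O3 and N7-C8 to break in `C[N:7](C[CH:5]1C[O:3]1)[CH:8]=O>>C[N:7]1C[CH:5]1C[O:3][CH:8]=O`, what does each reacting atom bear at either end of the step?

The class of this step gathers steps that start from one molecule, drawn from two public data sets and recomputed at one level, in each of which, as here, a carbon-nitrogen bond forms, a carbon-oxygen bond forms, a carbon-nitrogen bond breaks and a carbon-oxygen bond breaks. The sorting looks at the changing bonds and at which of them share an atom, at nothing beyond in the molecule; the members hold up to 9 non-hydrogen atoms.

The reactant `C[N:7]([CH:8]=O)C[CH:5]1C[O:3]1` is a neutral epoxide with a formamide group in its side chain. Its three-membered ring consists of O3, C5 and a methylene carbon. C5 bears one hydrogen and, outside the ring, a linking methylene carbon that joins it to N7. N7 is the amide nitrogen: it bears a methyl group, the linking methylene and the formyl carbon C8. C8 bears one hydrogen and a doubly bonded oxygen. O3 is bonded to the two ring carbons and to nothing else.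

C5-O3 breaks, and the epoxide ring opens. N7-C8 breaks, and the formyl group parts from the nitrogen. At the saddle point the reacting atoms C5, N7, C8 and O3 form a ring of four atoms.

The product `C[N:7]1C[CH:5]1C[O:3][CH:8]=O` holds a new three-membered aziridine ring of N7, C5 and the linking methylene, with C5-N7 as its new bond. The new C8-O3 bond makes O3 the ester oxygen of a formate, and the former epoxide methylene now joins that oxygen to C5.

In this class one molecule passes through the saddle point; level, geometries and harmonic frequencies: B3LYP-D3(BJ)/def2-SVP; an ideal gas, 298.15 K, 1 atm; barriers count from the minimum at the reactant end of the path. To reach a free energy of activation the electronic barrier is corrected for zero-point energy, for thermal enthalpy and, through minus the temperature times its change, for entropy. This step's barrier goes from 67.9 kcal/mol in electronic energy to 66.9 kcal/mol in free energy: by -1.0 kcal/mol. 104 of this class's steps give a median correction of -4.1 kcal/mol; their middle four fifths span -5.5 kcal/mol to -2.4 kcal/mol; the step told here lies over that range. With 4.1 kcal/mol taken off, the electronic barrier met the barrier in free energy within 1.7 kcal/mol in at least four of five counted steps; the same serves for a further step of the class. On this step the rule predicts 63.8 kcal/mol, the calculation finds 66.9 kcal/mol, 3.1 kcal/mol away, outside the margin.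

How often such an estimate holds was counted on some computed cases of the class; for further cases it may hold less often.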